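Which bonds have to be made and broken in `[O:6]=[CH2:7].C=[C:3](C)[C:9](C)(CC)[NH2:8]>>[H]/[N:8]=[C:9](\C)CC.C=[C:3](C)[CH2:7][OH:6]`, and what barrier does the step carry? C7-C3 forms and O6-H8 forms; C3-C9 breaks and H8-N8 breaks. This step is classed by the bonds that change in it: a carbon-carbon bond forms, a hydrogen-oxygen bond forms, a carbon-carbon bond breaks, a hydrogen-nitrogen bond breaks, a carbon-nitrogen single bond becomes a double bond and a carbon-oxygen double bond becomes a single bond; the other members are steps that start from two molecules, taken from a public data set and computed anew, that share this pattern. The class takes in which changing bonds share an atom and leaves out all else in a structure; in size the members go up to 10 non-hydrogen atoms.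

One molecule is formaldehyde, `[O:6]=[CH2:7]`: C7 carries two hydrogens and a double bond to O6, and O6 carries nothing else. The partner is the amine `C=[C:3](C)[C:9](C)(CC)[NH2:8]`. Its C9 bears no hydrogen: the four neighbours of this carbon are a methyl group, an ethyl group, N8 and C3. N8 carries two hydrogens, and H8 is one of them. C3 is an alkene carbon, bearing a methyl group and a methylene end joined by a double bond, in addition to its link to C9. No atom in either molecule has a formal charge as drawn. The reacting atoms C7 and O6 come from formaldehyde, and C3, C9, N8 and H8 come from the amine.

H8 passes from N8 to O6, and C3 leaves C9 to join C7. At the saddle point the reacting atoms form a ring of six atoms, running C7, C3, C9, N8, H8, O6. In the same step C9-N8 rises to a double bond and C7-O6 drops to a single bond. Two molecules come out. In the imine `[H]/[N:8]=[C:9](\C)CC`, N8 now bears one hydrogen. In the alcohol `C=[C:3](C)[CH2:7][OH:6]`, C7 bears two hydrogens, O6 and C3, and O6 bears the former H8.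

In this class two molecules meet at the saddle point; its barriers here are measured from the separated molecules, at B3LYP-D3(BJ)/def2-SVP, on that level's own geometries and harmonic frequencies, each gas ideal at 1 atm, 298.15 K. A free energy of activation holds more than the electronic barrier: the changes in zero-point energy and thermal enthalpy, and the entropy change times minus the temperature. +11.9 kcal/mol: that is the correction of this step, whose barrier is 41.3 kcal/mol in electronic energy and 53.2 kcal/mol in free energy. Two molecules become one unit at the saddle point, so free motion turns into vibration: the entropy term alone comes to +12.1 kcal/mol. 92 of this class's steps give a median correction of +11.3 kcal/mol; their middle four fifths span +9.6 kcal/mol to +12.6 kcal/mol; the step told here lies inside that range. On a further step of the class add 11.3 kcal/mol to the electronic barrier and keep a margin of 1.7 kcal/mol: that held in at least four of five counted steps. For this step the sum is 52.6 kcal/mol, the computed barrier 53.2 kcal/mol: a gap of 0.6 kcal/mol, inside the margin. B3LYP-D3(BJ)/def2-SVP puts this step's electronic barrier too low: on the same geometries ωB97M-V/def2-TZVP gives 51.6 kcal/mol.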